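I look first at the bonds that form and break, and here is the step: `[Au+:3]<-1(<-[C:2](C)#[C:4]1c1cc(S(=O)(=O)/N=c2/ccccn2C)ccc1[NH2:1])<-[P:5](C(C)(C)C)(C)C(C)(C)C>>[Au:3](<-[P:5](C(C)(C)C)(C)C(C)(C)C)[C:4]1=[C:2]([NH2+:1]c2c1cc(cc2)S(/N=c1\n(cccc1)C)(=O)=O)C`. As drawn, C2-N1 forms, and Au3-C2 breaks. A neural network potential named OrbMol v2 provided both energies and geometries. In the starting complex Au3 carries di-tert-butylmethylphosphine. The alkyne C2-C4 sits side-on on Au3, with a methyl group on C2 and an aryl ring on C4. That ring carries the amino group N1 on the carbon beside the one bearing C4. It also carries a sulfonyl group whose nitrogen leads to a methylated pyridine-type ring. The step is the closure of a five-membered ring by a neighbouring heteroatom on a gold-bound alkyne. In the drawn product Au3 sits on C4 alone, P5 stays on the metal, and N1 carries a positive charge inside an indole-type frame.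

The drawing leaves me with questions. How far has N1 come toward C2 in the transition structure? How long does Au3 stay on C2? Does Au3 slip along the alkyne toward C4? Does the C2-C4 bond change by then? Does P5 feel any of this? What does the climb cost, and where does the step end?

I take N1 first. C2-N1 is 2.32 Å in the transition state and 1.52 Å in the product form. Now the metal. Au3-C2 moves from 2.31 Å in the reactant form to 2.83 Å at the saddle and to 3.08 Å in the product form. In the reactant form Au3-C4 is 2.28 Å, at the transition state 2.11 Å, in the product form 2.07 Å. The angle Au3-C4-C2 moves from 76° through 112° at the transition state to 128°. Then the alkyne carbons. C4-C2 is 1.23 Å in the reactant form, 1.26 Å in the transition structure and 1.33 Å in the product form. Last, I check the phosphorus end. The angle P5-Au3-C4 moves from 169° at the saddle to 177° in the product form. Au3-P5 is 2.31 Å in the reactant form, 2.31 Å at the saddle and 2.32 Å in the product form.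

Now I turn to the energies. OrbMol v2 was fitted to ωB97M-V/def2-TZVPD, and a small network taught at that level on like steps corrected the electronic energies. The whole is a cation with one charge, taken without a counterion. The measure is gas-phase electronic energy, from the starting minimum. I read an activation barrier of 17.4 kcal/mol. One starting conformer lies behind the barrier. I set beside it 20.0 kcal/mol for the reverse step. Counted from the start, the final form is 2.6 kcal/mol lower. Zero-point energy is left out of the electronic energies.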